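We begin with the two partners as drawn. The cyclic nitrone `C[C:2]1=[N+:3]([O-:4])CCC1` carries a methyl group on C2, with O4 on the neighbouring N3. Its partner in the methoxy member is the alkene `[CH2:9]=[C:1](C)OC`, which has a bare methylene end, C9, and at C1 a methyl group and a methoxy group. The trifluoromethyl member has the same nitrone and puts a trifluoromethyl group in place of the methoxy group: `C=C(C)C(F)(F)F`. With labels, the methoxy reaction is drawn as `C[C:2]1=[N+:3]([O-:4])CCC1.CO[C:1](C)=[CH2:9]>>CO[C@:1]1(C)[O:4][N:3]2CCC[C@:2]2(C)[CH2:9]1`. Two bonds form, C2-C9 and O4-C1, and a new ring closes. So the one change sits on C1, an atom that gains a bond, and C9 is its neighbour across the double bond.

From these structures the forecaster reasoned that the methoxy group would push electron density onto C9 and make it a good nucleophile toward C2. It expected the methoxy oxygen to stabilise the positive charge building at C1. The trifluoromethyl group should instead polarise the double bond the opposite way, with C9 as the electrophilic end. That would ask O4 to bond to C9, and the forecaster reasoned that the drawn bonding pattern would pull against the polarisation. The forecaster concluded that the methoxy member should have the lower barrier, and it guessed a width for the gap.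

Here the level is ωB97M-V/def2-TZVP//B3LYP-D3(BJ)/def2-SVP in the gas phase, energies are told in electronic energy and a barrier is measured from the separated molecules, save where something else is named. The blind forecast that the methoxy member would have the lower barrier does not hold: the barrier in electronic energy above the separated molecules at ωB97M-V/def2-TZVP//B3LYP-D3(BJ)/def2-SVP in the gas phase for the trifluoromethyl member, 11.7 kcal/mol, is lower than that for the methoxy member, 15.7 kcal/mol. On the width of the gap, the blind forecast of 3.0 kcal/mol for the gap by which the methoxy member would lie below the other, both barriers taken in electronic energy above the separated molecules at ωB97M-V/def2-TZVP//B3LYP-D3(BJ)/def2-SVP in the gas phase, came out 7.0 kcal/mol too large. Written as one difference, the barrier in electronic energy above the separated molecules at ωB97M-V/def2-TZVP//B3LYP-D3(BJ)/def2-SVP in the gas phase of the trifluoromethyl member lies 4.0 kcal/mol below that of the methoxy member. A second pair of barriers stands beside these: the barrier in electronic energy above the separated molecules at B3LYP-D3(BJ)/def2-SVP in the gas phase for the trifluoromethyl member, 5.8 kcal/mol, is lower than that for the methoxy member, 10.1 kcal/mol. Where does each step end? The reaction energy in electronic energy between the separate, relaxed molecules of the two sides at ωB97M-V/def2-TZVP//B3LYP-D3(BJ)/def2-SVP in the gas phase for the methoxy member, -32.7 kcal/mol, and that for the trifluoromethyl member, -32.4 kcal/mol, are about the same.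

Now we walk over to the transition states, and we fix our terms for them: the bond orders are of Wiberg's kind, in the IAO basis and the charges are IAO charges, at B3LYP-D3(BJ)/def2-SVP. How far have the two forming bonds come, and what charge sits on C2? The two members are about the same in the mean share of their change in bond order that the two forming bonds have made and the charge on C2, all at the transition state. We spend our time on what differs. We go to the carbon that carries the changed group. The charge on C1 at the transition state of the methoxy member, 0.26 e, is more positive than that at the transition state of the trifluoromethyl member, 0.02 e. Across the forming bond from it stands O4, and there the charge on O4 at the transition state of the methoxy member, -0.49 e, is more negative than that at the transition state of the trifluoromethyl member, -0.42 e. How evenly do the two forming bonds change? The synchronicity at the transition state of the methoxy member, 0.83, is smaller than that at the transition state of the trifluoromethyl member, 0.89. That leaves the methylene end of the alkene, where C9 meets C2. The charge on C9 at the transition state of the trifluoromethyl member, -0.32 e, is more positive than that at the transition state of the methoxy member, -0.36 e. Does the charge on C9 go along with the barrier in this pair? In this pair the lower barrier in electronic energy above the separated molecules at ωB97M-V/def2-TZVP//B3LYP-D3(BJ)/def2-SVP in the gas phase goes with the less negative charge on C9 at the transition state.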